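Look first at what sits on the reacting atoms in `CS(=O)(=O)[C:4]([CH:6]=[CH2:7])=[CH2:8].O=[N+]([O-])[C:1]#[C:9]C(F)(F)F>>CS(=O)(=O)[C:4]1=[CH:6][CH2:7][C:1]([N+](=O)[O-])=[C:9](C(F)(F)F)[CH2:8]1`. In the left molecule C4 carries the methylsulfonyl group, with C6 and C8 as its neighbours, and C7 and C8 are bare methylene ends. In its partner, C1 carries the nitro group and C9 the trifluoromethyl group, and a triple bond joins them. Which bonds must change? Two bonds form, C7-C1 and C8-C9. C6-C4 rises to a double bond, C1-C9 drops from a triple to a double bond, and C7-C6 and C4-C8 each drop to a single bond.

The step drawn here, read from left to right, is a Diels-Alder reaction with an alkyne as the dienophile.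

So what height would you guess for the barrier? The forecaster reasoned that the methylsulfonyl group would make the diene poor in electrons, and it reasoned that the nitro and trifluoromethyl groups would do the same to the alkyne. The forecaster concluded that two such partners should lack any donor-acceptor matching. The forecaster thought that this mismatch should keep the barrier high for a cycloaddition. The forecaster assumed that an alkyne would also react more slowly than an alkene. And the energy of the whole step? The forecaster judged that swapping a triple bond and two double bonds for two new single bonds and two double bonds should be strongly exothermic.

Now you need a convention for the numbers. The setting, unless another is named: electronic energy, ωB97M-V/def2-TZVP//B3LYP-D3(BJ)/def2-SVP, the gas phase, with a barrier measured from the separated molecules.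

How high is the saddle point, then? The calculation gives a barrier that comes to 7.9 kcal/mol above the separated molecules, in electronic energy at ωB97M-V/def2-TZVP//B3LYP-D3(BJ)/def2-SVP in the gas phase. The blind forecast of 25.0 kcal/mol for the barrier in electronic energy above the separated molecules at ωB97M-V/def2-TZVP//B3LYP-D3(BJ)/def2-SVP in the gas phase lies 17.1 kcal/mol over the calculated value.

Now walk through the kinds of energy for that same saddle point. With zero-point energy you have a barrier that comes to 8.7 kcal/mol above the separated molecules, in electronic energy with zero-point energy at ωB97M-V/def2-TZVP//B3LYP-D3(BJ)/def2-SVP in the gas phase. Enthalpy brings a barrier that comes to 8.4 kcal/mol above the separated molecules, in enthalpy at ωB97M-V/def2-TZVP//B3LYP-D3(BJ)/def2-SVP in the gas phase. Turn to free energy and you meet a barrier that comes to 22.3 kcal/mol above the separated molecules, in free energy (harmonic, 1 atm) at ωB97M-V/def2-TZVP//B3LYP-D3(BJ)/def2-SVP in the gas phase. Treat the low modes separately and you read a barrier that comes to 23.2 kcal/mol above the separated molecules, in free energy (low modes after Grimme, 1 atm) at ωB97M-V/def2-TZVP//B3LYP-D3(BJ)/def2-SVP in the gas phase.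

What about the standard state? The standard state of a free energy for dissolved molecules is the reference concentration at which every species is counted. Switch to it and you find a barrier that comes to 20.4 kcal/mol above the separated molecules, in free energy (harmonic, 1 M) at ωB97M-V/def2-TZVP//B3LYP-D3(BJ)/def2-SVP in the gas phase. With the low modes treated separately as well, you find a barrier that comes to 21.3 kcal/mol above the separated molecules, in free energy (low modes after Grimme, 1 M) at ωB97M-V/def2-TZVP//B3LYP-D3(BJ)/def2-SVP in the gas phase.

Where does the step lead? The path ends with a reaction energy of -82.6 kcal/mol between the minima at the two ends of the path, in electronic energy at ωB97M-V/def2-TZVP//B3LYP-D3(BJ)/def2-SVP in the gas phase. It also carries a reaction energy of -79.9 kcal/mol between the minima at the two ends of the path, in electronic energy at B3LYP-D3(BJ)/def2-SVP in the gas phase. The full step comes with a reaction energy of -87.6 kcal/mol between the separate, relaxed molecules of the two sides, in electronic energy at ωB97M-V/def2-TZVP//B3LYP-D3(BJ)/def2-SVP in the gas phase. On the energy of the whole step, the blind forecast of -52.0 kcal/mol for the reaction energy in electronic energy between the separate, relaxed molecules of the two sides at ωB97M-V/def2-TZVP//B3LYP-D3(BJ)/def2-SVP in the gas phase lies 35.6 kcal/mol over the calculated value.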